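Let us begin at the reactant end of the path, with the two molecules as they are drawn. Here is the step: `Cl[C:8]#[N+:2][O-:1].CS[C:9]1=[CH:5]C(=O)C=CC1=O>>CS[C@@:9]12C(=O)C=CC(=O)[C@@H:5]1[C:8](Cl)=[N:2][O:1]2`.

Take the molecule on the left. You have a chlorine on C8, C8 joined to N2 by a triple bond, and N2 joined to O1. Count the formal charges: plus on N2, minus on O1, so the molecule as a whole is neutral. Now its partner. This is a ring of six carbons with two carbonyl groups. C9 carries a methylthio group, C5 carries a hydrogen, and the two are joined by a double bond. The ring has a second double bond between two other carbons, and that one is drawn unchanged on the right of the arrow.

The step drawn here, read from left to right, is a 1,3-dipolar cycloaddition of a nitrile oxide to an alkene.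

Now compare the two sides of the arrow. Two bonds form: C8-C5 and O1-C9. C5-C9, double on the left, drops to a single bond. C8-N2, triple on the left, is a double bond on the right. O1, N2, C8, C5 and C9 now make a ring of five atoms, fused to the ring of six at C5-C9.

The drawing leaves open how high the path climbs, where its top lies and how the two new bonds share out their change. For those you need the calculation. The setting, unless another is named: electronic energy, B3LYP-D3(BJ)/def2-SVP, the gas phase, with a barrier measured from the complex of the two partners. The bond orders are of Wiberg's kind, in the IAO basis and the charges are IAO charges.

Keep your eye on C8-C5 and O1-C9. In the calculation, 1% into the stretch of the path in which the bonds change, the electronic energy at B3LYP-D3(BJ)/def2-SVP in the gas phase stands at 4.9 kcal/mol above the complex of the two partners; C8-C5 is 2.53 Å long (bond order 0.07), O1-C9 is 2.69 Å long (0.04).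

Where does the transition state lie? The transition state is reached at 21% of the stretch of the path in which the bonds change.

How high does the path climb? Here you meet a barrier that comes to 7.9 kcal/mol in electronic energy above the complex of the two partners at B3LYP-D3(BJ)/def2-SVP in the gas phase. Beside it stands a barrier that comes to 11.5 kcal/mol in electronic energy above the complex of the two partners at ωB97M-V/def2-TZVP//B3LYP-D3(BJ)/def2-SVP in the gas phase.

How far have the two forming bonds come at that point? Early or late is judged here by the bond orders: on average the two forming bonds have come 20% of their way at the transition state (early under 40%, late over 60%), which makes it early; the place on the way, in per cent of the stretch, is a second measure.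

Do the two new bonds change together or one after the other? Along the path O1-C9 lags behind C8-C5.

Where along the stretch does each one reach the midpoint of its change? C8-C5 has made half of its change by 34% of the stretch of the path in which the bonds change, and O1-C9 has made half of its change by 68% of that stretch.

The path has a single stage.

Look again at C8-C5 and O1-C9. In the computed path, 74% into the stretch of the path in which the bonds change, the electronic energy at B3LYP-D3(BJ)/def2-SVP in the gas phase stands at 16.1 kcal/mol below the complex of the two partners; C8-C5 is 1.56 Å long (bond order 0.90), O1-C9 is 1.98 Å long (0.52).

At 74% of that stretch the path is not yet at its end: the energy there lies 16.8 kcal/mol above the minimum at the product end of the path. The calculation gives a -32.9 kcal/mol reaction energy in electronic energy between the minima at the two ends of the path at B3LYP-D3(BJ)/def2-SVP in the gas phase. On the same geometries the more reliable ωB97M-V/def2-TZVP gives this step a reaction energy of -43.8 kcal/mol.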